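Student: I keep meeting several numbers for one step, so which of them is "the barrier"?

Tutor: Good question, and the patient way in is through the drawing, `[CH:2]#[N+:4][NH-:7].CCS(=O)(=O)[C:8]#[N:3]>>CCS(=O)(=O)[c:8]1[nH:7][n:4][cH:2][n:3]1`. In the first molecule, C2 carries one hydrogen and a triple bond to N4. N4 bears the positive formal charge and is joined to N7, which bears the negative formal charge and one hydrogen. In the second molecule, C8 carries the ethylsulfonyl group and a triple bond to N3. Two bonds form, C2-N3 and N7-C8. The product holds a five-membered ring of two carbons and three nitrogens. The ethylsulfonyl group stays on C8, and N7 keeps its hydrogen.

The step drawn here, read from left to right, is a 1,3-dipolar cycloaddition of a nitrile imine to a nitrile.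

So what is open? How high does the saddle point stand above the starting molecules? Where do we place the zero? How far does the figure move from one kind of energy to the next? Every answer below belongs to one and the same saddle point.

We need a convention before any figure: unless something else is named, an energy here is an electronic energy at ωB97M-V/def2-TZVP on geometries from B3LYP-D3(BJ)/def2-SVP in the gas phase, and a barrier is counted from the separated molecules. With that settled, the calculation finds a 1.5 kcal/mol barrier in electronic energy above the separated molecules at ωB97M-V/def2-TZVP//B3LYP-D3(BJ)/def2-SVP in the gas phase. The complex of the two partners offers another zero, and from there the path has a 6.0 kcal/mol barrier in electronic energy above the complex of the two partners at ωB97M-V/def2-TZVP//B3LYP-D3(BJ)/def2-SVP in the gas phase.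

Now take the kinds of energy in turn, starting again from the separated molecules. The next step on our ladder brings a 2.9 kcal/mol barrier in electronic energy with zero-point energy above the separated molecules at ωB97M-V/def2-TZVP//B3LYP-D3(BJ)/def2-SVP in the gas phase. Then comes enthalpy, with a 2.2 kcal/mol barrier in enthalpy above the separated molecules at ωB97M-V/def2-TZVP//B3LYP-D3(BJ)/def2-SVP in the gas phase.

The free energy of activation is the free-energy difference between the saddle point and the starting molecules at a stated temperature and standard state.

The plain vibrational treatment leads to a 14.5 kcal/mol barrier in free energy (harmonic, 1 atm) above the separated molecules at ωB97M-V/def2-TZVP//B3LYP-D3(BJ)/def2-SVP in the gas phase. The handling of the low vibrational modes is a separate choice, and it brings a 15.1 kcal/mol barrier in free energy (low modes after Grimme, 1 atm) above the separated molecules at ωB97M-V/def2-TZVP//B3LYP-D3(BJ)/def2-SVP in the gas phase. The standard state is the remaining choice, and the pair of figures there is a 12.6 kcal/mol barrier in free energy (harmonic, 1 M) above the separated molecules at ωB97M-V/def2-TZVP//B3LYP-D3(BJ)/def2-SVP in the gas phase and a 13.2 kcal/mol barrier in free energy (low modes after Grimme, 1 M) above the separated molecules at ωB97M-V/def2-TZVP//B3LYP-D3(BJ)/def2-SVP in the gas phase.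

Finally, where does the step lead?

The path shows a reaction energy in electronic energy between the minima at the two ends of the path at B3LYP-D3(BJ)/def2-SVP in the gas phase that comes to -85.1 kcal/mol.

The step ends with a reaction energy in electronic energy between the minima at the two ends of the path at ωB97M-V/def2-TZVP//B3LYP-D3(BJ)/def2-SVP in the gas phase that comes to -89.1 kcal/mol.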